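The forecaster could see the drawn structures and the list of bonds that change; it could see no number of the calculation. The reaction as drawn is `[H]/N=[C:7](/N)[CH3:5].CN[CH:1]=[O:8]>>[H]/N=[C:7](/N)[O:8][CH:1](NC)[CH3:5]`. Partner A is `[H]/N=[C:7](\[CH3:5])N`, which bears C5 and C7, and partner B is `CN[CH:1]=[O:8]`, which bears C1 and O8.

What do the drawings require? C5 is the methyl carbon on C7, and C7 also bears two nitrogen atoms. C1 is the formyl carbon of partner B, with O8 doubly bonded to it and a nitrogen atom beside it. In the product C5 is bonded to C1, O8 bridges C1 and C7, and C7 keeps both nitrogen atoms. C1-C5 forms, O8-C7 forms and C5-C7 breaks, while C1-O8 drops to a single bond. At the transition state the reacting atoms form a ring of four atoms.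

How hard should this step be? The forecaster reasoned that a saturated methyl carbon would be a poor group to migrate toward a carbonyl carbon. It reasoned that donation from the nitrogen lone pair would deactivate the amide carbonyl toward nucleophiles. It argued that a four-centre transfer of a carbon-carbon sigma bond across a carbon-oxygen double bond would suffer from poor orbital overlap. The forecaster thought the groups on C7 and C1 would help somewhat, and it concluded that they could not make the step easy.

What should the transition state look like? The forecaster expected a near-thermoneutral step with all three bond changes in one synchronous motion. It reasoned that such a step would place the transition state centrally. It expected C5-C7 to be clearly stretched there, and it expected O8-C7 to be already within bonding reach.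

What do the frontier orbitals of the two partners look like? Partner A brings the HOMO of partner A at -6.3 eV at B3LYP-D3(BJ)/def2-SVP and the LUMO of partner A at 0.9 eV at B3LYP-D3(BJ)/def2-SVP. Partner B brings the HOMO of partner B at -7.0 eV at B3LYP-D3(BJ)/def2-SVP and the LUMO of partner B at 0.7 eV at B3LYP-D3(BJ)/def2-SVP. The gap from the HOMO of partner B to the LUMO of partner A at B3LYP-D3(BJ)/def2-SVP, 7.9 eV, is larger than the gap from the HOMO of partner A to the LUMO of partner B at B3LYP-D3(BJ)/def2-SVP, 7.1 eV.

How long are the changing bonds at the saddle point? The breaking bond has C5-C7 at 1.52 Å at the reactant end of the path, and the optimised saddle point has C5-C7 at 2.14 Å at the transition state. The forecast of 2.15 Å for C5-C7 is 0.01 Å longer than the calculated value and counts as a hit. For the forming bond to oxygen, the path ends with O8-C7 at 1.36 Å at the product end of the path, and the saddle point has O8-C7 at 1.71 Å at the transition state. The forecast of 1.95 Å for O8-C7 is 0.24 Å longer than the calculated value. The remaining bond stands at C1-C5 at 2.26 Å and at C1-C5 at 1.53 Å at the product end of the path.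

How high is the climb? Unless something else is named, an energy here is an electronic energy at ωB97M-V/def2-TZVP on geometries from B3LYP-D3(BJ)/def2-SVP in the gas phase, and a barrier is counted from the separated molecules. For this step the calculation gives a 96.4 kcal/mol barrier in electronic energy above the separated molecules at ωB97M-V/def2-TZVP//B3LYP-D3(BJ)/def2-SVP in the gas phase. The blind forecast of 68.0 kcal/mol for the barrier in electronic energy above the separated molecules at ωB97M-V/def2-TZVP//B3LYP-D3(BJ)/def2-SVP in the gas phase lies 28.4 kcal/mol under the calculated value.

How far has each bond come at the saddle point? The bond orders are of Wiberg's kind, in the IAO basis and the charges are IAO charges, at B3LYP-D3(BJ)/def2-SVP. The bond order of C1-C5 at the transition state, 0.28, is smaller than that of O8-C7, 0.49. Beside these stand a bond order of 0.36 for C5-C7 at the transition state and a bond order of 1.24 for C1-O8. On the carbon that moves, the path has C5 with a charge of -0.42 e at the reactant end of the path and then C5 with a charge of -0.63 e at the transition state. The carbon it leaves has C7 with a charge of 0.27 e at the reactant end of the path and then C7 with a charge of 0.41 e at the transition state. C1-C5 has made 28% of its change in bond order, while O8-C7 has made 48% of its change in bond order. C5-C7 has made 64% of its change in bond order. C5-C7 is further along than C1-C5 at the transition state. The three bond changes are thus less synchronous than the forecaster expected. On average the three forming and breaking bonds stand at 47% of their change in bond order at the transition state. The blind forecast that the transition state would be central holds: the saddle point is central.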